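Start with what hangs on the reacting atoms in the drawing: `C/[N+:8]([CH2-:6])=[CH:3]\C#N.CC(=O)N[CH:2]=[CH2:7]>>CC(=O)N[C@H:2]1[CH2:6][N:8](C)[C@@H:3](C#N)[CH2:7]1`. As drawn, from left to right, this step is a 1,3-dipolar cycloaddition of an azomethine ylide to an alkene.

The ylide `C/[N+:8]([CH2-:6])=[CH:3]\C#N` is a short chain of three reacting atoms, C6, N8 and C3. N8 sits in the middle, carries the formal plus charge and also holds a methyl group. C6 is a bare methylene end with the formal minus charge. C3, at the other end, bears one hydrogen and the cyano group, and it is tied to N8 by the double bond of the drawing. The alkene `CC(=O)N[CH:2]=[CH2:7]` has two carbons in play. C2 bears one hydrogen and the nitrogen of an acetamide group, and that nitrogen keeps its own hydrogen and its acetyl group. C7 is a plain methylene end with two hydrogens.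

Reading across the arrow, two bonds form: C3-C7 joins the cyano-bearing end of the ylide to the methylene end of the alkene, and C6-C2 joins the methylene end of the ylide to the carbon with the acetamide group. C7-C2 drops to a single bond, and so does C3-N8. The saddle point of this step has the endo shape.

The product `CC(=O)N[C@H:2]1[CH2:6][N:8](C)[C@@H:3](C#N)[CH2:7]1` is a neutral five-membered ring of four carbons and one nitrogen. C2 now bears the acetamide group and C3 the cyano group, each with one hydrogen, and each is a stereocentre as drawn. N8 keeps its methyl group as a neutral ring nitrogen. C6 and C7 are the two methylene groups of the ring.

The geometries come from B3LYP-D3(BJ)/def2-SVP; the barriers, electronic energies in the gas phase, count from the complex of the two partners. From the separated molecules this step's barrier at B3LYP-D3(BJ)/def2-SVP reads -0.2 kcal/mol: the minus sign means that the saddle point lies below them; they first bind to a complex 13.0 kcal/mol below them, and from that complex the barriers here are counted. Keep basis-set superposition in mind: with a double-zeta basis, partners that sit close use each other's basis functions, so the complex and the saddle point both come out a few kcal/mol too low relative to the separated molecules. 12.8 kcal/mol at B3LYP-D3(BJ)/def2-SVP, 12.6 kcal/mol at ωB97M-V/def2-TZVP: this step's barrier moves by -0.2 kcal/mol between the two. Over 308 steps of the class, computed alike, that change has a median of +1.5 kcal/mol; its middle eight tenths run from +0.4 kcal/mol to +2.5 kcal/mol: this step lies under the lower end of that span. The barrier at B3LYP-D3(BJ)/def2-SVP with the class's median added came within 1.1 kcal/mol of the barrier at ωB97M-V/def2-TZVP in eight of ten or more of these steps: allow for as much on a next step of the class. For this step the sum did not come within the allowance: 14.3 kcal/mol, 1.7 kcal/mol from its barrier at ωB97M-V/def2-TZVP; with nothing added the two barriers lie 0.2 kcal/mol apart; this step is itself among the 308 steps counted.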